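Start with the groups around the reacting atoms in `C[N+:4](C)([O-:9])[CH2:8][C:7]#[C:2]c1cccnc1>>C[N:4](C)[O:9][C:2](c1cccnc1)=[C:7]=[CH2:8]`. On the left, N4 carries a positive formal charge and four substituents: two methyl groups, the negatively charged oxygen O9 and the methylene carbon C8. C8 is joined to C7, and C7 is triple-bonded to C2, which carries the pyridine ring. On the right, the nitrogen keeps its two methyl groups and O9, and O9 now sits on C2. Which bonds must change? C2-O9 forms, C8-N4 breaks, C2-C7 drops from a triple to a double bond, and C7-C8 gains double-bond character. As drawn, from left to right, this step is a [2,3] shift of propargylamine N-oxides to O-allenyl hydroxylamines.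

How high is the barrier of this step? And when you say "the barrier", which number do you mean? Let us fix the terms: here the level is ωB97M-V/def2-TZVP//B3LYP-D3(BJ)/def2-SVP in the gas phase, energies are told in electronic energy and a barrier is measured from the reactant at its lowest located minimum, save where something else is named. On those terms, the step has a barrier of 21.8 kcal/mol at ωB97M-V/def2-TZVP//B3LYP-D3(BJ)/def2-SVP in the gas phase, in electronic energy, above the reactant at its lowest located minimum.

Now walk through the kinds of energy. Add the zero-point energy and you find a barrier of 20.1 kcal/mol at ωB97M-V/def2-TZVP//B3LYP-D3(BJ)/def2-SVP in the gas phase, in electronic energy with zero-point energy, above the reactant at its lowest located minimum. What comes next? The enthalpy of activation is the difference in enthalpy between the saddle point and the reactant. For this step, the calculation places it as a barrier of 20.0 kcal/mol at ωB97M-V/def2-TZVP//B3LYP-D3(BJ)/def2-SVP in the gas phase, in enthalpy, above the reactant at its lowest located minimum. Go on to free energy, and you reach a barrier of 20.7 kcal/mol at ωB97M-V/def2-TZVP//B3LYP-D3(BJ)/def2-SVP in the gas phase, in free energy (harmonic, 1 atm), above the reactant at its lowest located minimum. With the low modes treated after Grimme, you have a barrier of 20.4 kcal/mol at ωB97M-V/def2-TZVP//B3LYP-D3(BJ)/def2-SVP in the gas phase, in free energy (low modes after Grimme, 1 atm), above the reactant at its lowest located minimum. And the standard state? On the other standard state, the harmonic treatment gives a barrier of 20.7 kcal/mol at ωB97M-V/def2-TZVP//B3LYP-D3(BJ)/def2-SVP in the gas phase, in free energy (harmonic, 1 M), above the reactant at its lowest located minimum. The Grimme treatment, taken the same way, gives a barrier of 20.4 kcal/mol at ωB97M-V/def2-TZVP//B3LYP-D3(BJ)/def2-SVP in the gas phase, in free energy (low modes after Grimme, 1 M), above the reactant at its lowest located minimum.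

From where do you count? Until now, every number has started from the reactant at its lowest located minimum. The path has a minimum of its own at the reactant end, and from there you find a barrier of 19.7 kcal/mol at ωB97M-V/def2-TZVP//B3LYP-D3(BJ)/def2-SVP in the gas phase, in electronic energy, above the minimum at the reactant end of the path.

Where does the step lead? The step ends with a reaction energy of -15.5 kcal/mol at ωB97M-V/def2-TZVP//B3LYP-D3(BJ)/def2-SVP in the gas phase, in electronic energy, between the minima at the two ends of the path. The step also shows a reaction energy of -22.2 kcal/mol at B3LYP-D3(BJ)/def2-SVP in the gas phase, in electronic energy, between the minima at the two ends of the path.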